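The forecaster thought first of a methyl group handed from an oxygen to a nitrogen inside one small ring. What can be read off the drawing without any help? The reactant is `CN(N)[NH:6][CH2:8][O:1][CH3:4]`. The products are `[O:1]=[CH2:8]` and `CN(N)[NH:6][CH3:4]`. C4-N6 forms, C4-O1 breaks, C8-N6 breaks, and C8-O1 rises to a double bond. The reacting atoms O1, C4, N6 and C8 make up a ring of four atoms at the transition state.

How high should such a step stand? The forecaster reasoned that the methyl carbon would have to be bound in part to the oxygen and to the nitrogen at once. It reasoned that the small ring would keep the nitrogen lone pair from reaching the carbon opposite the departing oxygen, so that overlap would be poor. The forecaster thought the nitrogen a reasonable nucleophile, and it thought that the neighbouring amino nitrogen would add electron density and take something off the cost. It expected the carbon between oxygen and nitrogen to be well suited to become a carbonyl carbon. The forecaster judged that the ring geometry would outweigh these helps, and it expected a barrier out of thermal reach under mild conditions.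

What should the saddle point look like? The forecaster pictured the methyl carbon about equally placed between oxygen and nitrogen, with its bond to oxygen stretched. It expected the bond from the methylene carbon to nitrogen to be substantially but not wholly broken, since it thought the carbonyl would be only partly developed. The forecaster reasoned that making and breaking would be alike in progress, so that the transition state should be central.

Bond orders (Wiberg, IAO basis) and IAO charges are ours, at B3LYP-D3(BJ)/def2-SVP on the geometries of the RGD1 data set. The saddle point and the energies are that set's own: electronic energies at B3LYP-D3/TZVP in the gas phase, each side as the set optimised it, each molecule on its own. The set assigned the saddle point to this reaction with a trained classifier, and it reports no path followed from it at a DFT level.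

The geometry has to be known before anything else, and the methyl carbon is the place to look. At the saddle point the optimised structure has a C4-O1 distance of 2.14 Å at the transition state. On this stretched bond: the forecast of 2.05 Å for C4-O1 was 0.09 Å too short, which counts as a hit. The new contact on the other side of the methyl group shows a C4-N6 distance of 2.10 Å. What of the bond that must release formaldehyde? For it the calculation finds a C8-N6 distance of 1.50 Å. The forecast of 1.92 Å for C8-N6 was 0.42 Å too long.

Lengths alone do not say how much bonding is there, so the bond orders are the next thing to ask for. The methyl carbon carries a C4-O1 bond order of 0.42 and a C4-N6 bond order of 0.44. Across the ring, the bond order of C8-N6 at the transition state, 0.90, is larger than that of C4-O1, 0.42. The carbonyl in the making stands at a C8-O1 bond order of 1.14 at the transition state.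

How far has each bond come between its values in the reactant and in the products? For the two bonds at the methyl carbon, C4-O1 has made 56% of its change in bond order at the transition state, and C4-N6 has made 43% of its change in bond order. For the third, C8-N6 has made 11% of its change in bond order. Set against each other, C4-O1 is further along than C8-N6 at the transition state, and C4-N6 is further along than C8-N6 at the transition state. A single figure for the evenness of these changes is a synchronicity of 0.65 at the transition state. Over all three, the three forming and breaking bonds have made 37% of their change in bond order on average at the transition state. As to where the saddle point lies: the blind forecast that the transition state would be central does not hold: the saddle point is early.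

Only the energies remain to be asked about. Between the two sides the data set has a reaction energy that comes to 12.5 kcal/mol. Seen from formaldehyde and the methylated product, there is a reverse barrier above the separate products that comes to 57.2 kcal/mol. In the forward direction the saddle point means a barrier of 69.7 kcal/mol above the reactant. Regarding this height, the blind forecast of 58.0 kcal/mol for the barrier was 11.7 kcal/mol too low.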